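`[OH+]=[C:2]([CH:5]=[CH2:7])[C:3](c1ccoc1)=[CH2:1]`

Start with the cation as drawn. The central carbon, C2, carries the protonated carbonyl oxygen, so the formal positive charge stands on that oxygen. On one side of C2 sits C3, which bears a furan ring and a double bond out to the methylene end C1. On the other side sits C5, the inner carbon of a vinyl group whose methylene end is C7. C1 and C7 each carry two hydrogens and no other group.

The step as drawn is `[OH+]=[C:2]([CH:5]=[CH2:7])[C:3](c1ccoc1)=[CH2:1]>>O[C:2]1=[C:3](c2ccoc2)[CH2:1][CH2:7][CH+:5]1`.

As drawn, from left to right, this step is a Nazarov cyclisation.

Reading across the arrow, C7-C1 forms, and that is the one new bond between carbons. C3-C1 drops to a single bond, and C7-C5 drops to a single bond. The product as drawn holds a five-membered ring. In that product the oxygen is a neutral hydroxyl group on C2, C2 and C3 share the ring double bond, and the formal positive charge stands on C5. The furan ring stays on C3, unchanged in the drawing.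

A chemist planning around this cation has plain questions. How high is the climb to the saddle point? How far does that figure move when the energy is counted another way, or when the same structures go through other levels? And where does the step end?

Barriers are counted from the reactant at its lowest located minimum; unless something else is named they are given in electronic energy, in the gas phase, at ωB97M-V/def2-TZVP//B3LYP-D3(BJ)/def2-SVP. On that footing, this step has a barrier in electronic energy above the reactant at its lowest located minimum at ωB97M-V/def2-TZVP//B3LYP-D3(BJ)/def2-SVP in the gas phase that comes to 16.2 kcal/mol.

Now go through the kinds of energy one at a time. Zero-point energy is the next item on the bill, and with it the step carries a barrier in electronic energy with zero-point energy above the reactant at its lowest located minimum at ωB97M-V/def2-TZVP//B3LYP-D3(BJ)/def2-SVP in the gas phase that comes to 15.8 kcal/mol. Enthalpy comes next, with a barrier in enthalpy above the reactant at its lowest located minimum at ωB97M-V/def2-TZVP//B3LYP-D3(BJ)/def2-SVP in the gas phase that comes to 15.2 kcal/mol.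

The free energy of activation is the free energy of the saddle point minus that of the reactant, the quantity that enters the rate of a step at a given temperature. The harmonic treatment yields a barrier in free energy (harmonic, 1 atm) above the reactant at its lowest located minimum at ωB97M-V/def2-TZVP//B3LYP-D3(BJ)/def2-SVP in the gas phase that comes to 16.8 kcal/mol. Changing the standard state, the calculation has a barrier in free energy (harmonic, 1 M) above the reactant at its lowest located minimum at ωB97M-V/def2-TZVP//B3LYP-D3(BJ)/def2-SVP in the gas phase that comes to 16.8 kcal/mol. The low modes get their own treatment in a barrier in free energy (low modes after Grimme, 1 atm) above the reactant at its lowest located minimum at ωB97M-V/def2-TZVP//B3LYP-D3(BJ)/def2-SVP in the gas phase that comes to 16.5 kcal/mol. With the standard state changed once again, the figure is a barrier in free energy (low modes after Grimme, 1 M) above the reactant at its lowest located minimum at ωB97M-V/def2-TZVP//B3LYP-D3(BJ)/def2-SVP in the gas phase that comes to 16.5 kcal/mol.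

Next, keep the structures and change the method.

Keeping the structures of the saddle point and of the minima on both sides as B3LYP-D3(BJ)/def2-SVP gave them, the barrier in electronic energy above the reactant at its lowest located minimum in the gas phase is 14.6 kcal/mol at B3LYP-D3(BJ)/def2-SVP, 14.5 kcal/mol at B3LYP/6-31G(d), 14.1 kcal/mol at PBE0-D3(BJ)/def2-SVP, 16.3 kcal/mol at ωB97X-D/6-311+G(d,p) and 16.2 kcal/mol at ωB97M-V/def2-TZVP. Taken one at a time, set against B3LYP-D3(BJ)/def2-SVP, B3LYP/6-31G(d)//B3LYP-D3(BJ)/def2-SVP moves the barrier, counted from the reactant at its lowest located minimum, by 0.1 kcal/mol, which counts as about the same, both in electronic energy in the gas phase. In the same way, set against B3LYP-D3(BJ)/def2-SVP, PBE0-D3(BJ)/def2-SVP//B3LYP-D3(BJ)/def2-SVP moves the barrier, counted from the reactant at its lowest located minimum, by 0.5 kcal/mol, which counts as about the same, both in electronic energy in the gas phase. And set against B3LYP-D3(BJ)/def2-SVP, ωB97X-D/6-311+G(d,p)//B3LYP-D3(BJ)/def2-SVP raises the barrier, counted from the reactant at its lowest located minimum, by 1.7 kcal/mol, both in electronic energy in the gas phase.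

That leaves the far side of the saddle point, where the ring stands closed.

The step ends with a -29.2 kcal/mol reaction energy in electronic energy between the minima at the two ends of the path at B3LYP-D3(BJ)/def2-SVP in the gas phase.

The step also shows a -29.2 kcal/mol reaction energy in electronic energy between the minima at the two ends of the path at ωB97M-V/def2-TZVP//B3LYP-D3(BJ)/def2-SVP in the gas phase.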